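The ring of atoms in which the bonds change is what I look for in `CC/[CH:2]=[N+:9](/C)[O-:7].CN(C)[CH:1]=[CH2:5]>>CC[C@@H:2]1[N:9](C)[O:7][CH2:5][C@@H:1]1N(C)C`. As drawn, from left to right, this step is a 1,3-dipolar cycloaddition of a nitrone to an alkene. The nitrone carries an ethyl group on C2 and a methyl group on N9, with the positive charge on N9 and the negative charge on O7. The alkene carries the dimethylamino group on C1, and C5 is its methylene end. Two bonds form: C2-C1 and O7-C5. C2-N9 drops to a single bond, and C1-C5 drops to a single bond. At the saddle point, C2, N9, O7, C5 and C1 form a ring of five atoms, and its shape is exo, with the dimethylamino group as the reference group.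

The saddle point and the minima on both sides were optimised at B3LYP-D3(BJ)/def2-SVP, and every other level is a single point on those geometries. A synthetic chemist reads a barrier with its level beside it, so two questions are open. How far does the barrier move at M06-2X/6-31G(d), and how far at M06-2X/def2-TZVP? And how high is it at each level?

One convention comes ahead of the numbers: energies are given in electronic energy at B3LYP-D3(BJ)/def2-SVP in the gas phase and a barrier is counted from the separated molecules, unless something else is named. Take the first single point. Going from B3LYP-D3(BJ)/def2-SVP to M06-2X/6-31G(d)//B3LYP-D3(BJ)/def2-SVP, in electronic energy in the gas phase, moves the barrier, counted from the separated molecules, by 0.8 kcal/mol: the two values count as about the same. The second single point comes next, on the same geometries. Going from B3LYP-D3(BJ)/def2-SVP to M06-2X/def2-TZVP//B3LYP-D3(BJ)/def2-SVP, in electronic energy in the gas phase, raises the barrier, counted from the separated molecules, by 6.9 kcal/mol.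

Now for the height of the climb itself: the barrier in electronic energy above the separated molecules in the gas phase, always with the saddle point and the minima on both sides as optimised at B3LYP-D3(BJ)/def2-SVP, comes to 19.0 kcal/mol at B3LYP-D3(BJ)/def2-SVP, 19.8 kcal/mol at M06-2X/6-31G(d) and 25.9 kcal/mol at M06-2X/def2-TZVP.

The other end of the path is the product, `CC[C@H:2]1[C@@H:1](N(C)C)[CH2:5][O:7][N:9]1C`, with the ethyl group still on C2 and the dimethylamino group still on C1. How much energy separates it from the two starting molecules? The optimisation level gives a reaction energy of -20.3 kcal/mol between the separate, relaxed molecules of the two sides, in electronic energy at B3LYP-D3(BJ)/def2-SVP in the gas phase. The first single point gives a reaction energy of -31.6 kcal/mol between the separate, relaxed molecules of the two sides, in electronic energy at M06-2X/6-31G(d)//B3LYP-D3(BJ)/def2-SVP in the gas phase. The second single point gives a reaction energy of -22.4 kcal/mol between the separate, relaxed molecules of the two sides, in electronic energy at M06-2X/def2-TZVP//B3LYP-D3(BJ)/def2-SVP in the gas phase.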